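`c1coc([CH2:3][CH2:4][O:2][CH:1]=[O:7])n1`

A formate ester group sits on C4 and an oxazole ring on C3 in the reaction as drawn, `c1coc([CH2:3][CH2:4][O:2][CH:1]=[O:7])n1>>[OH:7][CH:1]=[O:2].c1coc([CH:3]=[CH2:4])n1`. The step drawn here, read from left to right, is an ester pyrolysis (syn elimination of an acid from a carboxylic or carbonic ester). The reactant `[O:7]=[CH:1][O:2][CH2:4][CH2:3]c1ncco1` is a two-carbon chain with a group at each end. C3 is a methylene carbon bonded to the ring carbon that lies between the ring oxygen and the ring nitrogen. It carries two hydrogens, and one of them, H3, is lost from it in this step. The oxazole ring bears no further substituent: each of its two remaining carbons carries a hydrogen. C4 is also a methylene carbon, bonded to C3 and to the ester oxygen O2. O2 links C4 to the formyl carbon C1, and C1 carries one hydrogen and the carbonyl oxygen O7. Neither C3 nor C4 bears a branch. The atoms whose bonds change are H3, C3, C4, O2, C1 and O7. The carbonyl oxygen O7 is the atom that takes up H3: H3-O7 forms and H3-C3 breaks. C4-O2 breaks, and this separates the reactant into two molecules. C3-C4 rises to a double bond. O2-C1 rises to a double bond, and C1-O7 drops to a single bond. At the saddle point the reacting atoms form a ring of six atoms. None of the bonds of the oxazole ring stands among those that change. The products are two molecules. In formic acid, `[O:2]=[CH:1][OH:7]`, O7 now bears the former H3, and O2 is the carbonyl oxygen. In `[CH2:4]=[CH:3]c1ncco1`, the new double bond joins C3 and C4: C3 bears the oxazole ring and one hydrogen, and C4 is a terminal methylene carbon with two hydrogens. In this class one molecule passes through the saddle point; level, geometries and harmonic frequencies: B3LYP-D3(BJ)/def2-SVP; an ideal gas, 298.15 K, 1 atm; barriers count from the reactant at its lowest located minimum. Added here are the changes in zero-point energy and thermal enthalpy and the entropy term, which is minus the temperature times the change in entropy. A correction of -4.3 kcal/mol leads from 44.0 kcal/mol in electronic energy to 39.7 kcal/mol in free energy. 208 reactions of the class are counted: their median correction is -4.8 kcal/mol, and four of five run from -5.8 kcal/mol to -3.8 kcal/mol; here it lies inside that range. For a further reaction of the class: its electronic barrier less 4.8 kcal/mol, margin 1.0 kcal/mol: enough in at least four of five counted reactions. Here: 44.0 kcal/mol less 4.8 kcal/mol leaves 39.2 kcal/mol, against 39.7 kcal/mol computed: 0.5 kcal/mol apart, inside the margin.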